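`[H]/N=C(/N)[C:9](=O)[C:2](=[O:6])[NH:7]N`

Let us begin with what you can read off the drawing. C2 carries the carbonyl oxygen O6 and the nitrogen N7, and N7 in turn carries an amino group. Beside C2 sits C9, a second carbonyl carbon, whose other neighbour is the carbon of the amidine group. Here is the reaction as drawn: `[H]/N=C(/N)[C:9](=O)[C:2](=[O:6])[NH:7]N>>[O+:6]#[C-:2].[H]/N=C(/N)[C:9](=O)[NH:7]N`. What has happened on the right-hand side? C2 has left with O6 as carbon monoxide, and N7 now sits on C9. So N7-C9 forms, while C9-C2 and N7-C2 break. C2-O6 is drawn as a double bond on the left and as a triple bond on the right.

What might you foresee from this alone? From these structures the forecaster took C9 to be an electrophilic ketone carbon and mistook N7 for a reasonably good nucleophile, though this acylated, amide-type nitrogen is a poor one. The forecaster reasoned that N7 would lean toward C9 at the start. Only once that contact had developed would N7-C2 loosen, and C9-C2 should go last. The forecaster concluded that the path would run in two stages, with bridging up to the transition state and cleavage behind it. The forecaster judged that the transition state would be central because the bridging geometry would resemble neither end strongly. The forecaster expected a high barrier because one bond would be made at the expense of two that would still be largely intact.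

Time to follow the path. What follows is electronic energy at B3LYP-D3(BJ)/def2-SVP in the gas phase wherever nothing else is named, with each barrier counted from the minimum at the reactant end of the path. Charges are IAO charges and bond orders are Wiberg bond orders in the IAO basis. Keep your eye on N7, C9 and C2. 25% into the stretch of the path in which the bonds change, the electronic energy at B3LYP-D3(BJ)/def2-SVP in the gas phase stands at 23.3 kcal/mol above the minimum at the reactant end of the path; N7-C9 is 2.39 Å long (bond order 0.07), C9-C2 is 1.52 Å long (0.90), N7-C2 is 1.44 Å long (0.97).

Where does the transition state lie? The transition state comes at 67% of the stretch of the path in which the bonds change. The blind forecast that the transition state would be central holds: judged by how far the bond changes have come, the transition state is central.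

How high is the crest? The climb comes to a 61.2 kcal/mol barrier in electronic energy above the minimum at the reactant end of the path at B3LYP-D3(BJ)/def2-SVP in the gas phase. Beside it stands a 59.8 kcal/mol barrier in electronic energy above the minimum at the reactant end of the path at ωB97M-V/def2-TZVP//B3LYP-D3(BJ)/def2-SVP in the gas phase. On the height, the blind forecast of 58.0 kcal/mol for the barrier in electronic energy above the minimum at the reactant end of the path at B3LYP-D3(BJ)/def2-SVP in the gas phase came out 3.2 kcal/mol too low.

Now take N7-C9, C9-C2 and N7-C2 once again: 67% into the stretch of the path in which the bonds change, the electronic energy at B3LYP-D3(BJ)/def2-SVP in the gas phase stands at 61.2 kcal/mol above the minimum at the reactant end of the path; N7-C9 is 1.65 Å long (bond order 0.64), C9-C2 is 1.53 Å long (0.85), N7-C2 is 1.83 Å long (0.47). The point at 67% of that stretch is not the path's end: its energy stands 56.4 kcal/mol above the minimum at the product end of the path. The calculation gives a reaction energy in electronic energy between the minima at the two ends of the path at B3LYP-D3(BJ)/def2-SVP in the gas phase that comes to 4.8 kcal/mol.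

Do the bonds change together or one after the other? Along the path C9-C2 lags behind N7-C2. Turning to the new bond, the blind forecast that N7-C9 would change before N7-C2 along the path stays open: the calculation does not settle it. The forecast that the path would run in two stages does not hold: the path runs in one stage.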